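`COC(OC)[C:6](=[CH2:9])/[CH:3]=[CH:4]\[CH3:7]`

Student: If I meet a barrier for this hydrogen shift in a paper, how far does the number depend on the level at which it was obtained?

Tutor: Begin with the bonds. H7-C7 breaks and H7-C9 forms, and that is the whole of the atom transfer. Look at the labelled reactant, `COC(OC)[C:6](=[CH2:9])/[CH:3]=[CH:4]\[CH3:7]`. H7 sits on the methyl carbon C7, which is attached to C4. C4 is double-bonded to C3, C3 is joined to C6, and C6 carries the terminal methylene C9 as well as the dimethyl acetal carbon. So the chain from C7 to C9 runs over five carbons, and the hydrogen travels from one end of it to the other.

What happens to the bonds between? C7-C4 rises to a double bond, and C4-C3 drops to a single bond. C3-C6 rises to a double bond, and C6-C9 drops to a single bond. The outcome is `COC(OC)/[C:6]([CH3:9])=[CH:3]/[CH:4]=[CH2:7]`: C9 is now a methyl group, C7 a methylene end, and the acetal group stays on C6 untouched. Reactant and product are both conjugated dienes with the same atoms attached, only with the two double bonds moved along the chain by one position.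

Two questions are then open. How high is the saddle point above the reactant? And what does each level give for it, when the structures are kept as they were optimised?

For the convention: barriers are counted from the reactant at its lowest located minimum; unless something else is named they are given in electronic energy, in the gas phase, at B3LYP-D3(BJ)/def2-SVP. The geometry's own level yields a barrier of 33.7 kcal/mol in electronic energy above the reactant at its lowest located minimum at B3LYP-D3(BJ)/def2-SVP in the gas phase. The two sides of the step are separated by a -2.7 kcal/mol reaction energy in electronic energy between the separate, relaxed molecules of the two sides at B3LYP-D3(BJ)/def2-SVP in the gas phase.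

Now the other levels, each as a single point on those optimised structures. Take the closest relative by name: set against B3LYP-D3(BJ)/def2-SVP, B3LYP/def2-SVP//B3LYP-D3(BJ)/def2-SVP moves the barrier, counted from the reactant at its lowest located minimum, by 0.7 kcal/mol, which counts as about the same, both in electronic energy in the gas phase. Its reaction energy appears as a -4.1 kcal/mol reaction energy in electronic energy between the separate, relaxed molecules of the two sides at B3LYP/def2-SVP//B3LYP-D3(BJ)/def2-SVP in the gas phase.

Next, a different hybrid with the same basis set: set against B3LYP-D3(BJ)/def2-SVP, PBE0-D3(BJ)/def2-SVP//B3LYP-D3(BJ)/def2-SVP lowers the barrier, counted from the reactant at its lowest located minimum, by 1.7 kcal/mol, both in electronic energy in the gas phase. The product side here comes with a -2.5 kcal/mol reaction energy in electronic energy between the separate, relaxed molecules of the two sides at PBE0-D3(BJ)/def2-SVP//B3LYP-D3(BJ)/def2-SVP in the gas phase.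

Then the level that differs in both respects: set against B3LYP-D3(BJ)/def2-SVP, M06-2X/6-311+G(d,p)//B3LYP-D3(BJ)/def2-SVP raises the barrier, counted from the reactant at its lowest located minimum, by 3.7 kcal/mol, both in electronic energy in the gas phase. For the two sides this single point has a -1.4 kcal/mol reaction energy in electronic energy between the separate, relaxed molecules of the two sides at M06-2X/6-311+G(d,p)//B3LYP-D3(BJ)/def2-SVP in the gas phase.

To have the four barriers side by side for your notes: with the saddle point and the minima on both sides kept as optimised at B3LYP-D3(BJ)/def2-SVP, the barrier in electronic energy above the reactant at its lowest located minimum in the gas phase comes to 33.7 kcal/mol at B3LYP-D3(BJ)/def2-SVP, 34.4 kcal/mol at B3LYP/def2-SVP, 37.3 kcal/mol at M06-2X/6-311+G(d,p) and 31.9 kcal/mol at PBE0-D3(BJ)/def2-SVP.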